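How high is the barrier to turning this amide from one arrangement into the other? The drawing is the place to begin: `CCCCC[CH2:1][C:2](=[O:3])[NH:4][c:6]1c(Br)c2nccnc2c[cH:7]1`. The bond that turns is C2-N4, between the carbonyl carbon C2 and the nitrogen N4. What happens here is a rotation about the bond from carbon to nitrogen in an N-aryl amide. N4 carries H4 and the ring carbon C6, while C2 carries O3 and, through C1, an unbranched alkyl chain. One ring neighbour of C6 bears bromine, the other is C7 with its hydrogen, and the fused second ring holds a pair of nitrogens. A neural network potential named OrbMol v2 provided both geometries and energies.

The forecaster read C2-N4 as a bond with partial double-bond character, held by donation from the lone pair on N4 into the carbonyl. The start looked especially favourable to the forecaster: C6 sat beside O3, the ring stayed near the amide plane, H4 leaned toward the neighbouring bromine, and the hydrogen on C7 made a weak contact with O3. In the end form, the forecaster reasoned, H4 lay beside O3 and the bromo-substituted ring was pushed against the chain at C1, forcing a twist that cost conjugation and those contacts and placed that form above the start. The chain beyond its first methylene was judged to add little. At the transition state N4 was pictured as pyramidalising, its lone pair leaving the carbonyl and the amide resonance largely lost. The electron-poor fused ring was thought able to take up some of the freed lone pair, pulling the saddle below that of an ordinary secondary amide, though the ortho bromine limited this and the stabilised start worked against it. The axis was pictured stretching toward a true single bond to a pyramidal nitrogen.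

The potential aims to copy ωB97M-V in def2-TZVPD. The comparison with the forecast begins with the energies. Barriers start from the starting minimum, in gas-phase electronic energy. The search located a saddle point 15.7 kcal/mol above the start. The path began from one starting conformer. For the barrier the guess came to 15.5 kcal/mol, 0.2 kcal/mol too low. The step ends 5.7 kcal/mol above its start, and the path offers a return barrier of 10.0 kcal/mol. The forecast of 3.5 kcal/mol for the end minus the start proved 2.2 kcal/mol too low.

The geometry gives the rest of the account. C6 and H4 trade places: C6 is on the side of O3 in the first minimum, H4 in the second minimum. At the transition state the dihedral angle O3-C2-N4-H4 comes to 66°; it is about 175° in the first minimum and about 10° in the second minimum, while the torsion O3-C2-N4-C6 moves from about 0° through -69° at the transition state to about 175°. At the saddle point C2-N4 comes to 1.45 Å; it is 1.38 Å in the first minimum and 1.38 Å in the second minimum. The guess for the axis at the saddle point, 1.43 Å, turned out 0.02 Å too short. The angle sum at N4 moves from 360° through about 345° at the saddle point to 357°. C2-O3 moves from 1.21 Å through 1.20 Å at the transition state to 1.22 Å, and in the first minimum C2-C1 is 1.52 Å, at the saddle point 1.50 Å, in the second minimum 1.51 Å. The group joined through C1-C2 turns as well, and a turn about N4-C6 comes with the motion. The tilt about N4-C6, counted from flat, is about 5° in the first minimum, about 25° at the saddle point and about 55° in the second minimum. At the saddle point C6 and H4 straddle the carbonyl plane and lean toward O3. Only one of the two ways over the top was followed.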